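`C/[C:7](=N/N)[O:8][CH:6]=[CH2:2]`

You have C7-C2 to form and C7-O8 to break in `C/[C:7](=N/N)[O:8][CH:6]=[CH2:2]>>C/[C:7](=N/N)[CH2:2][CH:6]=[O:8]`. In this step a carbon-carbon bond forms, a carbon-oxygen bond breaks, a carbon-oxygen single bond becomes a double bond and a carbon-carbon double bond becomes a single bond; the steps of its class, steps that start from one molecule, taken from a public data set and computed anew, all share this pattern of bonds between the same elements. Of a structure only the changing bonds, and which of them have an atom in common, decide on membership; 10 non-hydrogen atoms is the largest member's size. What are you looking at on the left? It is an open chain in which C7 carries a methyl group, O8, and a double bond to a nitrogen, and that nitrogen bears an amino group. O8 links C7 to C6. C6 carries one hydrogen and a double bond to C2, and C2 is a methylene end with two hydrogens. How far apart are the two carbons that have to join? Count along the chain: C7 to O8, O8 to C6, C6 to C2, which makes three bonds. At the saddle point the four reacting atoms form a ring. What happens at C6? C6-O8 rises to a double bond and C6-C2 drops to a single bond. And what do you get on the right? You get a hydrazone that carries an aldehyde group: the new bond makes C2 a methylene bridge between C7 and C6, C6 is now the aldehyde carbon with its one hydrogen, and O8 is the aldehyde oxygen, bound to C6 alone. On geometries from B3LYP-D3(BJ)/def2-SVP throughout: electronic energies in the gas phase, with barriers from the minimum at the reactant end of the path. -1.0 kcal/mol: by so much this step's barrier moves from B3LYP/def2-SVP, 55.9 kcal/mol, to B3LYP-D3(BJ)/def2-SVP, 54.9 kcal/mol. The 82 steps of its class computed alike show -0.6 kcal/mol in the median for that change, eight of ten between -1.8 kcal/mol and -0.1 kcal/mol: this step lies inside that span. A median move of -0.6 kcal/mol is less than the scatter around it: the allowance counts for more than the median; what carries over to a next step computed alike is the barrier at B3LYP/def2-SVP plus the class's median, with an allowance of 1.2 kcal/mol, as an estimate of the barrier at B3LYP-D3(BJ)/def2-SVP: eight of ten or more of the counted steps lay inside. This step itself: 55.9 kcal/mol at B3LYP/def2-SVP against 54.9 kcal/mol at B3LYP-D3(BJ)/def2-SVP, 1.0 kcal/mol apart; with the median added 55.3 kcal/mol, 0.4 kcal/mol apart: within the allowance. This step belongs to the 82 steps counted.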